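What does one methyl group on the diazo carbon do to this cycloaddition with an ethoxy-bearing alkyne?

Let us begin with the groups as drawn. The hydrogen member is `[CH2:8]=[N+:1]=[N-:2].CCO[C:7]#[CH:4]>>CCO[C:7]1=[CH:4][CH2:8][N:1]=[N:2]1`, in which `[CH2:8]=[N+:1]=[N-:2]` adds across `[CH:4]#[C:7]OCC`. In the diazo partner, C8 carries two hydrogens and is joined to N1, and N2 stands at the end of the chain. In the alkyne, C7 carries the ethoxy group and C4 carries one hydrogen. Two new bonds form, C8-C4 and N2-C7, and they close a ring of five atoms: C7, C4, C8, N1 and N2. The C8-N1 bond drops to a single bond, and the C4-C7 triple bond becomes a double bond in the ring of `CCOC1=CCN=N1`.

In the methyl member the diazo partner is `C[CH:8]=[N+:1]=[N-:2]`, and the product is `CCO[C:7]1=[CH:4][C@@H:8](C)[N:1]=[N:2]1`. The methyl group replaces one hydrogen on C8. It therefore stands directly on a reacting atom, one that gains a new bond.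

The forecaster reasoned that the methyl group would do two opposing things. It thought that methyl should help electron flow from the diazo partner into the alkyne. The forecaster expected the ethoxy group to favour the reverse flow from the alkyne into the diazo partner, and methyl should weaken that flow slightly. It also reasoned that methyl would stabilize partial positive character developing at C8. The forecaster concluded that these effects would largely cancel. It judged the two barriers the same.

Unless something else is named, barriers are counted from the separated molecules and given in electronic energy, in the gas phase, at ωB97M-V/def2-TZVP//B3LYP-D3(BJ)/def2-SVP. The blind forecast that the two barriers would come out about the same does not hold: the barrier in electronic energy above the separated molecules at ωB97M-V/def2-TZVP//B3LYP-D3(BJ)/def2-SVP in the gas phase for the methyl member, 15.3 kcal/mol, is lower than that for the hydrogen member, 18.2 kcal/mol. In the calculation, the barrier in electronic energy above the separated molecules at ωB97M-V/def2-TZVP//B3LYP-D3(BJ)/def2-SVP in the gas phase of the methyl member lies 2.9 kcal/mol below that of the hydrogen member. On the size of that gap, the blind forecast of 0.6 kcal/mol for the gap between the two barriers in electronic energy above the separated molecules at ωB97M-V/def2-TZVP//B3LYP-D3(BJ)/def2-SVP in the gas phase came out 2.3 kcal/mol too small.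

Now look at the two transition states, taking C8-C4 on the carbon that bears the change, and then N2-C7 at the other end of the alkyne. The bond orders are of Wiberg's kind, in the IAO basis, at B3LYP-D3(BJ)/def2-SVP. For these two bonds, the two members are about the same in the C8-C4 distance, the N2-C7 distance, the mean share of their change in bond order that the two forming bonds have made and the synchronicity, all at the transition state. As for the position along the path, the transition state is early in both members.

At the end of the step, the reaction energy in electronic energy between the separate, relaxed molecules of the two sides at ωB97M-V/def2-TZVP//B3LYP-D3(BJ)/def2-SVP in the gas phase for the hydrogen member, -66.0 kcal/mol, is higher than that for the methyl member, -67.9 kcal/mol. The calculation also holds a second pair of barriers: the barrier in electronic energy above the separated molecules at B3LYP-D3(BJ)/def2-SVP in the gas phase for the methyl member, 11.5 kcal/mol, is lower than that for the hydrogen member, 14.0 kcal/mol.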